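Question: for the step `O/[CH:7]=[C:9](\[NH2:1])[CH:4](O)O>>O[CH:7]([C-:9]=[NH2+:1])[CH:4](O)O`, what would a reader of the structures alone forecast for the barrier, for the lengths of the two changing carbon-carbon bonds and for the position of the transition state, and what does the calculation give?

The forecaster could see the two drawn structures, the list of bonds that change, the level of theory and the medium. It could see none of the calculated energies, lengths, bond orders or charges. In the reactant `[NH2:1]/[C:9](=[CH:7]\O)[CH:4](O)O`, C9 carries the amino nitrogen N1 and the dihydroxymethyl carbon C4, and it is drawn with a double bond to C7, which carries a hydroxyl group. In the product `[NH2+:1]=[C-:9][CH:7](O)[CH:4](O)O`, C4 is attached to C7. C4-C7 forms and C4-C9 breaks, so the dihydroxymethyl group moves from one carbon to its neighbour. C9 is left with two neighbours, C7 and N1, and is drawn with a negative formal charge beside a positive one on N1. The three carbons C4, C7 and C9 make up the ring of three atoms at the transition state.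

The forecaster reasoned that the product is a carbene in another drawing, helped by the nitrogen lone pair. It expected such a product to lie high above an ordinary closed-shell reactant. The forecaster argued that the migrating carbon finds no empty orbital to receive it, and it reasoned that the electrons of the double bond would have to be pushed onto C9 during the shift. For these reasons the barrier was expected to exceed that of an ordinary polar rearrangement. The forecaster pictured a bridged arrangement in which the migrating carbon would sit roughly evenly between its old and its new partner, with both distances stretched. It expected the forming bond to be slightly the shorter of the two, since the product should lie above the reactant. From the same argument the forecaster concluded that the transition state would be late.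

Now the calculation, geometry to begin with. The saddle point shows 2.00 Å for C4-C7 and 1.99 Å for C4-C9 at the transition state. For reference, the ends of the path have C4-C9 at 1.50 Å at the reactant end of the path and C4-C7 at 1.54 Å at the product end of the path. As for the course of the shift, along the path the bonds change in one stage.

For the electronic side a convention is needed: charges are IAO charges and bond orders are Wiberg bond orders in the IAO basis, at B3LYP-D3(BJ)/def2-SVP. The calculation gives C4-C7 with a bond order of 0.42 at the transition state and C4-C9 with a bond order of 0.38. By this measure, on average the two forming and breaking bonds stand at 53% of their change in bond order. On the carbon that keeps the electrons, the calculation finds a charge of -0.03 e on C9 at the reactant end of the path and a charge of -0.22 e on C9 at the transition state.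

For the energies, energies are given in electronic energy at ωB97M-V/def2-TZVP//B3LYP-D3(BJ)/def2-SVP in the gas phase, unless something else is named, and a barrier is counted from the minimum at the reactant end of the path. The calculation gives a barrier of 68.8 kcal/mol in electronic energy above the minimum at the reactant end of the path at ωB97M-V/def2-TZVP//B3LYP-D3(BJ)/def2-SVP in the gas phase. Across the step it gives a reaction energy of 24.5 kcal/mol in electronic energy between the minima at the two ends of the path at ωB97M-V/def2-TZVP//B3LYP-D3(BJ)/def2-SVP in the gas phase.

The verdicts come item by item. On the height of the climb, the blind forecast of 65.0 kcal/mol for the barrier in electronic energy above the minimum at the reactant end of the path at ωB97M-V/def2-TZVP//B3LYP-D3(BJ)/def2-SVP in the gas phase came out 3.8 kcal/mol too low. On the new bond, the blind forecast of 1.95 Å for C4-C7 at the transition state came out 0.05 Å too short, which counts as a hit. On the bond that is given up, the forecast of 2.02 Å for C4-C9 came out 0.03 Å too long, which counts as a hit. On the position along the path, the blind forecast that the transition state would be late does not hold: this is a central transition state.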